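On the board we have `Fc1cc[c:8]([N:5]=[N+:7]=[N-:9])[n:1]n1>>Fc1cc[c:8]2[n:5][n:7][n:9][n:1]2n1`. The azide group sits on C8, bound through N5, and N9 is its terminal nitrogen. Next to C8 in the six-membered ring stands the ring nitrogen N1. The fluorine sits on the far side of the ring from the azide. We draw N1-N9 as the one new bond, and nothing is drawn as broken.

As drawn, from left to right, this step is an azide-tetrazole ring closure.

From the structures one would expect the azide to bend out of its line toward N1. The forecaster reasoned that this bending would cost energy at the transition state. The forecaster argued that losing the cumulated pi system of the azide should add to the cost. The forecaster thought the fluorine would make N1 a poorer nucleophile. The forecaster expected the new sigma bond and the stabilization of the fused ring to outweigh the lost pi bond, and it judged that the closed form should lie below the open form.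

Now we need a height, and we fix our terms: the level is ωB97M-V/def2-TZVP//B3LYP-D3(BJ)/def2-SVP in the gas phase and the energies are given in electronic energy, unless something else is named; a barrier is counted from the reactant at its lowest located minimum. For the bare climb, the calculation finds a 19.6 kcal/mol barrier in electronic energy above the reactant at its lowest located minimum at ωB97M-V/def2-TZVP//B3LYP-D3(BJ)/def2-SVP in the gas phase. On the height of the saddle point, the blind forecast of 21.0 kcal/mol for the barrier in electronic energy above the reactant at its lowest located minimum at ωB97M-V/def2-TZVP//B3LYP-D3(BJ)/def2-SVP in the gas phase lies 1.4 kcal/mol over the calculated value and counts as a hit.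

Let us walk through the kinds of energy. Adding the zero-point term, we arrive at a 19.2 kcal/mol barrier in electronic energy with zero-point energy above the reactant at its lowest located minimum at ωB97M-V/def2-TZVP//B3LYP-D3(BJ)/def2-SVP in the gas phase.

The enthalpy of activation is the heat content of the saddle point minus that of the reactant. On that footing we have an 18.6 kcal/mol barrier in enthalpy above the reactant at its lowest located minimum at ωB97M-V/def2-TZVP//B3LYP-D3(BJ)/def2-SVP in the gas phase.

Passing to the free energy, we reach a 20.0 kcal/mol barrier in free energy (harmonic, 1 atm) above the reactant at its lowest located minimum at ωB97M-V/def2-TZVP//B3LYP-D3(BJ)/def2-SVP in the gas phase. With the low modes and the standard state changed, we write down a 19.8 kcal/mol barrier in free energy (low modes after Grimme, 1 M) above the reactant at its lowest located minimum at ωB97M-V/def2-TZVP//B3LYP-D3(BJ)/def2-SVP in the gas phase.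

Now we keep the structures and change the method. Side by side, on the geometries optimised at B3LYP-D3(BJ)/def2-SVP, the saddle point's and those of the minima on both sides, the barrier in electronic energy above the reactant at its lowest located minimum in the gas phase comes to 19.2 kcal/mol at B3LYP-D3(BJ)/def2-SVP, 17.3 kcal/mol at B3LYP-D3(BJ)/6-31G(d), 20.7 kcal/mol at M06-2X/6-31G(d), 23.0 kcal/mol at M06-2X/def2-TZVP and 19.6 kcal/mol at ωB97M-V/def2-TZVP.

Where does the step lead? The path ends with a -9.3 kcal/mol reaction energy in electronic energy between the minima at the two ends of the path at ωB97M-V/def2-TZVP//B3LYP-D3(BJ)/def2-SVP in the gas phase. The blind forecast of -6.0 kcal/mol for the reaction energy in electronic energy between the separate, relaxed molecules of the two sides at ωB97M-V/def2-TZVP//B3LYP-D3(BJ)/def2-SVP in the gas phase lies 3.3 kcal/mol over the calculated value.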